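The bonds to make and to break can be read from the labels in this drawing: `CC/[N:2]=[C:8](\C)[CH-:4][N+:6]#[C:5]C>>CC[n:2]1[c:5](C)[n:6][cH:4][c:8]1C`. The step drawn here, read from left to right, is a ring closure of a C-imidoyl nitrile ylide to an imidazole. C5-N2 is the one bond to make, and none breaks. The reactant is an open chain: N2 carries an ethyl group and a double bond to C8, C8 carries a methyl group and is joined to C4, C4 has one hydrogen and a formal negative charge, and N6 has a formal positive charge and a triple bond to C5, which carries a methyl group. The product is a neutral ring of five atoms: N2, C5, N6, C4 and C8. Written with localised bonds, C8-N2 drops to a single bond, C4-C8 rises to a double bond, and C5-N6 is a double bond in place of a triple one. A barrier is counted from the reactant at its lowest located minimum; a solvent model enters by single points alone, on the geometries optimised in the gas phase; one level serves throughout, B3LYP-D3(BJ)/def2-SVP, and the energies are electronic. For this step a barrier of 1.3 kcal/mol in the gas phase stands beside one of 2.6 kcal/mol in a conductor-like polarizable continuum model of acetonitrile, a shift of +1.3 kcal/mol with the change of medium. With 64 steps of this class counted, this change of medium moves the barrier by +0.9 kcal/mol in the median; +0.4 kcal/mol to +1.3 kcal/mol covers eight of ten steps; this step is one of the counted; it lies at the upper edge of that span. As for a further step of this class, add 0.9 kcal/mol to the value in the gas phase, and the result estimates that step's barrier in the conductor-like model of acetonitrile; that estimate has a margin of 0.5 kcal/mol (so far does the span reach from its median); what the margin covers is the shift's spread among the counted steps, not a model's error; more than half of the median shift is margin here (0.5 kcal/mol of 0.9 kcal/mol): the direction carries to a further step, the size much less so. Worked through for this step, 1.3 kcal/mol plus 0.9 kcal/mol equals 2.2 kcal/mol; in the conductor-like model of acetonitrile the calculation finds 2.6 kcal/mol; the gap, 0.4 kcal/mol, lies inside the margin; without the 0.9 kcal/mol of the rule the gap is 1.3 kcal/mol.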